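`OCc1n[nH][cH:9][n:8]1`

N8-H9 has to be made and C9-H9 has to be broken in `OCc1n[nH][cH:9][n:8]1>>OCc1n[nH][c-:9][nH+:8]1`. Sorted by what happens to the bonds, this step stands with steps that start from one molecule, from two public data sets, recomputed at one level, in which likewise a hydrogen-nitrogen bond forms and a carbon-hydrogen bond breaks. For the class it counts which bonds change and which of them share an atom, nothing else in the molecule; no member has more than 9 non-hydrogen atoms. The reactant is a neutral triazole: a five-membered ring of two carbons and three nitrogens, with a hydroxymethyl group on one ring carbon and a hydrogen, H9, on the other ring carbon, C9. C9 stands between N8 and a ring nitrogen that carries its own hydrogen. N8 is a bare ring nitrogen, bonded to C9 on one side and to the carbon with the hydroxymethyl group on the other. The two reacting heavy atoms are direct neighbours in the ring, and H9 is the one atom they trade. In the product N8-H9 forms, and N8 bears the former H9 with a formal positive charge. C9-H9 breaks, and C9 bears a formal negative charge, with just its two ring neighbours bonded to it. In this class one molecule passes through the saddle point; its barriers here are measured from the minimum at the reactant end of the path, at B3LYP-D3(BJ)/def2-SVP, gas phase, on that level's own geometries and harmonic frequencies. To the electronic barrier is added the change in zero-point energy, the energy that a molecule's vibrations keep even at absolute zero. In electronic energy the barrier is 74.8 kcal/mol, with zero-point energy 70.9 kcal/mol: this step's correction comes to -3.9 kcal/mol. Over 197 counted steps of the class: a median correction of -3.7 kcal/mol, -4.3 kcal/mol to -3.2 kcal/mol for four in five; this step's correction lies inside that range. On a further step of the class take 3.7 kcal/mol off the electronic barrier and keep a margin of 0.6 kcal/mol: that held in at least four of five counted steps. On this step the rule predicts 71.1 kcal/mol, the calculation finds 70.9 kcal/mol, 0.2 kcal/mol away, inside the margin.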